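As you read this reaction, look at the groups on the reacting atoms: `C=CC[N+:2](=[CH2:5])[O-:7].O=C(C(F)(F)F)[CH:9]=[CH2:1]>>C=CC[N:2]1[CH2:5][C@@H:9](C(=O)C(F)(F)F)[CH2:1][O:7]1`. As drawn, from left to right, this step is a 1,3-dipolar cycloaddition of a nitrone to an alkene. What do you find on the left? In one molecule, N2 carries a formal positive charge and an allyl group. It has a double bond to the methylene carbon C5 and a single bond to O7, which carries the formal negative charge. The other molecule is an alkene with the double bond C9-C1. C1 is a bare methylene end, while C9 carries one hydrogen and the trifluoroacetyl group, attached through its carbonyl carbon. And on the right? You find one molecule, with a five-membered ring running N2, C5, C9, C1, O7. Which bonds are new? C5-C9 forms, joining the methylene carbon of the first molecule to the alkene carbon that bears the trifluoroacetyl group. O7-C1 forms, joining the oxygen to the methylene end of the alkene. Which bonds are gone? The two double bonds: C5-N2 drops to a single bond, and C9-C1 drops to a single bond. The formal charges on N2 and O7 are gone as well. In the product, C9 is a stereocentre, drawn with one defined configuration. The level is B3LYP-D3(BJ)/def2-SVP in the gas phase, for geometries and harmonic frequencies too; throughout this class two molecules become one; each reaction energy is the difference between the separate, relaxed molecules of the two sides: what the product side has, less what the reactant side has; each species counts as an ideal gas at 1 atm, 298.15 K. In electronic energy the reaction energy is -30.3 kcal/mol, in free energy -12.7 kcal/mol: this step's correction comes to +17.6 kcal/mol. Two molecules end as one, so free motion has turned into vibration: the entropy term alone comes to +14.3 kcal/mol; the rest of the correction, +3.3 kcal/mol, is zero-point energy and thermal enthalpy. Class aside, over 22,021 computed steps in which two molecules become one, none larger than 28 non-hydrogen atoms, the median correction is +18.1 kcal/mol, four in five from +16.1 kcal/mol to +19.7 kcal/mol; so a step of no known class is estimated by its electronic reaction energy plus 18.1 kcal/mol, with 2.0 kcal/mol as the margin. The margin is too narrow for some kinds of joining, though, whose correction is only about 15 kcal/mol. Among 493 counted steps of this class the median correction is +17.5 kcal/mol; +16.6 kcal/mol to +18.5 kcal/mol holds four in five; this step's own correction lies inside that range. The reaction energy in free energy of a further step of this class is estimated by its electronic reaction energy plus 17.5 kcal/mol, the margin being 1.0 kcal/mol, as far as that range reaches from the median; what the margin covers is the correction's spread, not the error of a reaction energy. On this step the coarser rule gives -12.2 kcal/mol against -12.7 kcal/mol computed: 0.5 kcal/mol apart, inside the coarser rule's margin of 2.0 kcal/mol. With the class known, -30.3 kcal/mol plus 17.5 kcal/mol comes to -12.8 kcal/mol, which leaves 0.1 kcal/mol to the computed -12.7 kcal/mol, inside the class's margin of 1.0 kcal/mol; the nearer estimate is the class's.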